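Groups at the reacting atoms, as drawn in `N#C[C:1]#[N+:8][N-:6]c1ccccc1.[CH2:2]=[O:3]>>N#C[C:1]1=[N:8][N:6](c2ccccc2)[CH2:2][O:3]1`: a cyano group sits on C1, a phenyl ring sits on N6, and C2 of formaldehyde carries two hydrogens and nothing else. The step drawn here, read from left to right, is a 1,3-dipolar cycloaddition of a nitrile imine to a carbonyl group. The nitrile imine is an open chain of C1, N8 and N6, with a triple bond drawn between C1 and N8, the formal plus charge on N8 and the formal minus charge on N6. Formaldehyde brings a double bond between C2 and O3. Two bonds form: C1-O3 joins the carbon end of the chain to the carbonyl oxygen, and N6-C2 joins the nitrogen end to the carbonyl carbon. O3-C2 drops to a single bond. C1-N8, drawn triple on the left, is drawn double on the right, and the product carries no formal charges. At the saddle point the reacting atoms form a ring of five atoms. The product's five-membered ring holds C1, N8, N6, C2 and O3, with C2 now a methylene group between N6 and O3. N6 ends with three neighbours: N8, C2 and the phenyl ring. C1 also has three: the cyano carbon, N8 and O3. All barriers rest on electronic energies from B3LYP-D3(BJ)/def2-SVP; barriers are heights above the separated molecules; nothing was optimised in a solvent model: the gas-phase geometries are kept, and the energy in such a model is computed on them as they are. This step's barrier stands at 2.5 kcal/mol in the gas phase and at 3.7 kcal/mol in a conductor-like polarizable continuum model of toluene; that makes a shift of +1.2 kcal/mol. In the class as counted, 60 steps, the same change of medium shifts the barrier by +1.6 kcal/mol in the median, and by +0.9 kcal/mol to +2.1 kcal/mol in eight of ten; this step, itself not counted, lies within that span. If a further step of this class is in question, the class's rule gives that step's barrier in the conductor-like model of toluene as the one in the gas phase plus 1.6 kcal/mol; the margin that goes with the estimate is 0.7 kcal/mol, the farthest that the span runs from its median; no error of a continuum model is in that margin, only the spread of the shift. Carried out on this step, the rule gives 2.5 kcal/mol plus 1.6 kcal/mol, that is 4.1 kcal/mol, and the calculation in the conductor-like model of toluene has 3.7 kcal/mol, a distance of 0.4 kcal/mol, inside the margin; the barrier in the gas phase, left as it is, lies 1.2 kcal/mol from the value computed in the conductor-like model of toluene.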